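Notes on this one, reading the groups at the reacting atoms straight off the drawing: `O=c1o[c:2](-c2ccccc2)[cH:4][cH:6][cH:9]1.Cl[C:7]#[CH:1]>>O=C1O[C@@:2]2(c3ccccc3)[CH:4]=[CH:6][C@@H:9]1[CH:1]=[C:7]2Cl`. As drawn, from left to right, this step is a Diels-Alder reaction of a 2-pyrone with an alkyne. The pyrone `O=c1[cH:9][cH:6][cH:4][c:2](-c2ccccc2)o1` is a six-membered ring of five carbons and one oxygen, with a lactone carbonyl in the ring and a phenyl group on one ring carbon. That phenyl group is on C2, which has no hydrogen and is also bonded to the ring oxygen. The other reacting atom of the pyrone, C9, carries one hydrogen and is bonded to the carbonyl carbon. Between C2 and C9 stand C4 and C6, with one hydrogen each. The alkyne `[CH:1]#[C:7]Cl` has chlorine on C7 and hydrogen on C1. The product `O=C1O[C@@:2]2(c3ccccc3)[CH:4]=[CH:6][C@@H:9]1[CH:1]=[C:7]2Cl` is a bridged bicyclic lactone with C2 and C9 as bridgeheads. Three bridges link those two atoms: C4 and C6; C7 and C1; and the ring oxygen with the carbonyl carbon. Two bonds are new: C9-C1 forms, and C2-C7 forms. No bond between two atoms is gone. C6-C4 rises to a double bond, C9-C6 drops to a single bond, and C4-C2 drops to a single bond. C1-C7, the triple bond of the alkyne, is a double bond in the product. The chlorine-bearing C7 is the carbon bonded to C2, and the hydrogen-bearing C1 is bonded to C9. In the product, C2 and C9 are both stereocentres, each with four different neighbours. One set of geometries, optimised at B3LYP-D3(BJ)/def2-SVP, serves both levels; reaction energies are differences between the separate, relaxed molecules of the two sides; all energies are electronic energies in the gas phase. This step's reaction energy reads -37.3 kcal/mol at B3LYP-D3(BJ)/def2-SVP and -31.0 kcal/mol at B3LYP-D3(BJ)/def2-TZVP, a shift of +6.3 kcal/mol. For this class (389 counted steps), the shift has a median of +7.0 kcal/mol, eight of ten from +6.3 kcal/mol to +8.0 kcal/mol; this step is among those counted and lies at the lower end of that span. As to a further step of the class, its reaction energy at B3LYP-D3(BJ)/def2-SVP plus 7.0 kcal/mol stands for the one at B3LYP-D3(BJ)/def2-TZVP; the margin is 1.0 kcal/mol, as far as that span reaches from the median; it is the shift's spread that the margin measures: how near either level comes to the true value is another matter. Applied to this step, the rule turns -37.3 kcal/mol into -30.3 kcal/mol (plus 7.0 kcal/mol), where B3LYP-D3(BJ)/def2-TZVP gives -31.0 kcal/mol; the difference, 0.7 kcal/mol, is inside the margin. B3LYP-D3(BJ)/def2-TZVP puts this step's reaction energy too high: on the same geometries ωB97M-V/def2-TZVP gives -41.5 kcal/mol.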